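The reactant `C[Si](C)(C)O[C:6]([S:2][CH2:4][CH:7]=[CH2:1])=[CH2:9]` carries two heteroatoms on C6: a trimethylsilyloxy group and the sulfur S2. C6 is also joined by a double bond to the methylene carbon C9. On S2 sits an allyl group, running through C4 and C7 to the terminal methylene C1.

Which bonds must change to reach `C[Si](C)(C)O[C:6](=[S:2])[CH2:9][CH2:1][CH:7]=[CH2:4]`? C9-C1 forms and S2-C4 breaks. C6-S2 rises to a double bond, as does C4-C7. C9-C6 drops to a single bond, and so does C7-C1. At the transition state the reacting atoms form a ring of six atoms, in the boat shape.

How high would one place this saddle point from the structures alone? The forecaster reasoned that the long, weak bond from sulfur to the allyl carbon should be cheap to break. It reasoned that the silyloxy group should push electron density toward the methylene carbon and speed the bond formation. The forecaster thought that the boat shape would cost something extra, and that the large sulfur atom would soften this penalty.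

And the reaction energy? The forecaster argued that trading a carbon-sulfur single bond for a carbon-carbon single bond should pay. It expected the weak carbon-sulfur double bond to take part of that back, with the conjugative stabilisation on either side partly cancelling, so a moderate release of energy was expected.

An energy needs its convention: what follows is electronic energy at ωB97M-V/def2-TZVP on geometries from B3LYP-D3(BJ)/def2-SVP in the gas phase wherever nothing else is named, with each barrier counted from the reactant at its lowest located minimum. For the climb the calculation finds a barrier of 26.5 kcal/mol in electronic energy above the reactant at its lowest located minimum at ωB97M-V/def2-TZVP//B3LYP-D3(BJ)/def2-SVP in the gas phase. The blind forecast of 25.0 kcal/mol for the barrier in electronic energy above the reactant at its lowest located minimum at ωB97M-V/def2-TZVP//B3LYP-D3(BJ)/def2-SVP in the gas phase came out 1.5 kcal/mol too low, which counts as a hit. On the energy balance of the two sides, the blind forecast of -9.0 kcal/mol for the reaction energy in electronic energy between the separate, relaxed molecules of the two sides at ωB97M-V/def2-TZVP//B3LYP-D3(BJ)/def2-SVP in the gas phase came out 6.7 kcal/mol too high.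

What does the kind of energy do to the barrier? With vibrations included, going from electronic energy to electronic energy with zero-point energy at B3LYP-D3(BJ)/def2-SVP in the gas phase moves the barrier, counted from the reactant at its lowest located minimum, by 0.3 kcal/mol, which counts as about the same. Next comes the thermal step: going from electronic energy to enthalpy at B3LYP-D3(BJ)/def2-SVP in the gas phase moves the barrier, counted from the reactant at its lowest located minimum, by 0.9 kcal/mol, which counts as about the same. The harmonic treatment yields a barrier of 27.1 kcal/mol in free energy (harmonic, 1 atm) above the reactant at its lowest located minimum at ωB97M-V/def2-TZVP//B3LYP-D3(BJ)/def2-SVP in the gas phase. Damping the low modes leaves a barrier of 26.8 kcal/mol in free energy (low modes after Grimme, 1 atm) above the reactant at its lowest located minimum at ωB97M-V/def2-TZVP//B3LYP-D3(BJ)/def2-SVP in the gas phase.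

The standard state of a free energy for dissolved species is a fixed concentration of one mole per litre in place of a fixed gas pressure. For this step of one molecule, going from electronic energy to free energy (low modes after Grimme, 1 M) at B3LYP-D3(BJ)/def2-SVP in the gas phase moves the barrier, counted from the reactant at its lowest located minimum, by 0.4 kcal/mol, which counts as about the same.

From where is the count taken? The path itself ends at a reactant minimum of its own, and from there the computed climb is a barrier of 24.5 kcal/mol in electronic energy above the minimum at the reactant end of the path at ωB97M-V/def2-TZVP//B3LYP-D3(BJ)/def2-SVP in the gas phase.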